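`Clc1ccc([CH:1]=[N+:3]=[N-:2])cc1.c1coc([C:7]#[CH:4])n1`

At the reactant end of the path sit two partners, each with its bonds as drawn. On the left is a diazo compound with a chlorophenyl ring on C1. C1 also carries one hydrogen and is double-bonded to N3, and N3 is double-bonded to the end nitrogen, N2. N3 carries the formal plus charge and N2 the formal minus charge. On the right is a terminal alkyne: C4 carries the hydrogen and C7 carries an oxazole ring. The whole change as drawn is `Clc1ccc([CH:1]=[N+:3]=[N-:2])cc1.c1coc([C:7]#[CH:4])n1>>Clc1ccc([C@@H:1]2[N:3]=[N:2][CH:4]=[C:7]2c2ncco2)cc1`.

The step drawn here, read from left to right, is a 1,3-dipolar cycloaddition of a diazo compound to an alkyne.

Reading the two sides against each other, C1 ends up bonded to C7 and N2 ends up bonded to C4. So two bonds form, C1-C7 and N2-C4, and the partners become one ring of five atoms: C1, N3, N2, C4 and C7. C1-N3 drops to a single bond. C7-C4 is a triple bond in the alkyne and a double bond in the ring. Each aromatic group stays on its own carbon, the chlorophenyl ring on C1 and the oxazole ring on C7. In the ring as drawn, C1 has four different neighbours.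

For planning a reaction, I want two things from the calculation: where the top of the path sits and how high it is. Some housekeeping for the numbers: here the level is B3LYP-D3(BJ)/def2-SVP in the gas phase, energies are told in electronic energy and a barrier is measured from the complex of the two partners, save where something else is named, and by bond order is meant the Wiberg bond order in the IAO basis, by charge the IAO charge.

The two bonds to watch are C1-C7 and N2-C4: once 25% of the stretch of the path in which the bonds change lies behind, the electronic energy at B3LYP-D3(BJ)/def2-SVP in the gas phase has come to 15.4 kcal/mol above the complex of the two partners; C1-C7 measures 2.38 Å (bond order 0.17), N2-C4 measures 2.36 Å (0.18).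

Where does the transition state lie? The transition state lies at 34% of the stretch of the path in which the bonds change.

How high is it? The calculation puts it at a 16.4 kcal/mol barrier above the complex of the two partners, in electronic energy at B3LYP-D3(BJ)/def2-SVP in the gas phase. A second level of theory gives a 17.7 kcal/mol barrier above the complex of the two partners, in electronic energy at ωB97M-V/def2-TZVP//B3LYP-D3(BJ)/def2-SVP in the gas phase.

How far have the two forming bonds come at the transition state? At the transition state the two forming bonds stand, on average, at 26% of their change in bond order; under 40% counts as early and over 60% as late, so it is early; the per cent of the stretch measures something else, the place on the way.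

Along the path the bonds change in one stage.

Back to C1-C7 and N2-C4: once 98% of the stretch of the path in which the bonds change lies behind, the electronic energy at B3LYP-D3(BJ)/def2-SVP in the gas phase has come to 34.2 kcal/mol below the complex of the two partners; C1-C7 measures 1.57 Å (bond order 0.95), N2-C4 measures 1.54 Å (1.03).

The path goes on beyond the point at 98% of that stretch: the energy there is still 11.5 kcal/mol above the minimum at the product end of the path. The calculation gives a reaction energy of -45.7 kcal/mol between the minima at the two ends of the path, in electronic energy at B3LYP-D3(BJ)/def2-SVP in the gas phase.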